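The task is to follow the reaction `CO[C:3](=O)[C@@:2]1(C)[CH:6]=[CH:7][C:9](N(C)C(C)=O)=[CH:4]1>>CO[C:3](=O)[C@@H:6]1[C:2](C)=[CH:4][C:9](N(C)C(C)=O)=[CH:7]1` from its reactant end to its product end, bond by bond, and to state how high its barrier is.

The bond C3-C6 has to form and the bond C3-C2 has to break. C3 is the carbonyl carbon of the ester group, with its doubly bonded oxygen and its methoxy group. On the left of the arrow this carbon is joined to C2, and on the right it is joined to C6. The reactant holds a five-membered carbon ring. Going round that ring, the atoms are C2, C6, C7, C9 and C4. C2 carries a methyl group as well as the ester group, and it has no hydrogen. C6 and C7 are joined by a double bond in the reactant, as are C9 and C4. C9 carries the nitrogen of the amide group, and that nitrogen also bears a methyl group and an acetyl group. On the right of the arrow, C6 carries the ester group and one hydrogen, and C2 still carries its methyl group. C2-C4 rises to a double bond and C7-C9 rises to a double bond, and C6-C7 drops to a single bond and C9-C4 drops to a single bond. The amide group and the methyl group stay where they are drawn, and the ring remains a ring of five carbons.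

The step drawn here, read from left to right, is a [1,5]-sigmatropic shift of an acyl group around a cyclopentadiene ring.

To put numbers on this step: unless something else is named, an energy here is an electronic energy at B3LYP-D3(BJ)/def2-SVP in the gas phase, and a barrier is counted from the minimum at the reactant end of the path. For the bonds, the bond orders are of Wiberg's kind, in the IAO basis.

The atom to watch along the path is C3, with its two ring partners C2 and C6. 51% into the stretch of the path in which the bonds change, the electronic energy at B3LYP-D3(BJ)/def2-SVP in the gas phase stands at 25.9 kcal/mol above the minimum at the reactant end of the path; C3-C6 is 1.94 Å long (bond order 0.35), C3-C2 is 1.87 Å long (0.49).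

Where does the transition state lie? The transition state comes at 55% of the stretch of the path in which the bonds change.

How high is the barrier at that point? The calculation finds a 26.3 kcal/mol barrier in electronic energy above the minimum at the reactant end of the path at B3LYP-D3(BJ)/def2-SVP in the gas phase. Beside that value stands a 29.6 kcal/mol barrier in electronic energy above the minimum at the reactant end of the path at ωB97M-V/def2-TZVP//B3LYP-D3(BJ)/def2-SVP in the gas phase.

How far have the bond changes come at the transition state? Judged by how far the bond changes have come at the transition state, 49% on average (under 40% early, over 60% late), the transition state is central; the per cent of the stretch says where it lies on the way, which is another measure. Along the path the bonds change in one stage.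

Back at C3, the atoms to read are again C6 and C2. 75% into the stretch of the path in which the bonds change, the electronic energy at B3LYP-D3(BJ)/def2-SVP in the gas phase stands at 17.0 kcal/mol above the minimum at the reactant end of the path; C3-C6 is 1.71 Å long (bond order 0.73), C3-C2 is 2.08 Å long (0.16). The point at 75% of that stretch is not the path's end: its energy stands 21.6 kcal/mol above the minimum at the product end of the path. Across the step the calculation gives a reaction energy of -4.6 kcal/mol in electronic energy between the minima at the two ends of the path at B3LYP-D3(BJ)/def2-SVP in the gas phase.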